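The reactant `O=[C:1]1N[CH:4]2N[C:3]1(O)[CH2:2][CH2:7]2` is a bridged bicycle in which a two-carbon bridge, C2 and C7, spans two ring carbons. C4 carries a hydrogen and is bonded to two nitrogen atoms. C3 carries a hydroxyl group, one nitrogen atom and the carbonyl carbon C1. Two bonds break in the step: C4-C7 breaks and C3-C2 breaks. The bridge leaves as `[CH2:2]=[CH2:7]`, in which C2-C7 rises to a double bond, and what remains is the five-membered ring `[O-][c:1]1[nH+][cH:4][nH][c:3]1O`, drawn with a negative oxygen, now singly bonded, on C1 and a protonated nitrogen next to it. The reacting atoms form a ring of five atoms at the transition state.

From the structures alone a forecaster worked toward four guesses. The forecaster reasoned that the two nitrogen lone pairs at C4 would support electron deficiency there as the bond to C7 stretches. It reasoned that the carbonyl group next to C3 would leave that carbon less willing to bear positive character, so C4-C7 was expected to change before C3-C2. The forecaster thought that the second rupture would trail the other noticeably, and it therefore expected a path in two stages through one saddle point. For the barrier, the forecaster judged that expelling the bridge should need moderate heat, that the nitrogen atoms at C4 and the hydroxyl group at C3 would help, and that the carbonyl group would hinder. The forecaster assumed a strong release of energy and expected the transition state to be central.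

Two conventions come before the numbers. For the energies, what follows is electronic energy at B3LYP-D3(BJ)/def2-SVP in the gas phase wherever nothing else is named, with each barrier counted from the minimum at the reactant end of the path. For the bonding, by bond order is meant the Wiberg bond order in the IAO basis, by charge the IAO charge.

The path is followed from the reactant end, with attention to the two bonds that tie the bridge to the ring. In the calculation, at 25% of the stretch of the path in which the bonds change the electronic energy at B3LYP-D3(BJ)/def2-SVP in the gas phase is 24.6 kcal/mol above the minimum at the reactant end of the path, with C4-C7 at 1.75 Å (bond order 0.85), C3-C2 at 2.05 Å (0.65). The next place to look is the top of the energy profile, again at the same two bonds: at 64% of that stretch the energy is 43.7 kcal/mol, with C4-C7 at 2.26 Å (bond order 0.34), C3-C2 at 2.43 Å (0.24). On the location of the saddle point, the transition state lies at 64% of the stretch of the path in which the bonds change. The blind forecast that the transition state would be central does not hold: judged by how far the bond changes have come, the transition state is late.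

How do the two ruptures stand relative to each other? For the bond at the hydroxyl-bearing carbon, C3-C2 is half changed at 42% of the stretch of the path in which the bonds change; for the bond at the carbon between the two nitrogen atoms, C4-C7 is half changed at 53% of that stretch. As for the sequence, the blind forecast that C4-C7 would change before C3-C2 along the path has the numbers leaning against it: they put C3-C2 ahead, though not by enough on every measure for a firm call. Regarding the form of the path, the forecast that the path would run in two stages does not hold: the path runs in one stage.

There remains the height of the climb. The optimised path has a barrier in electronic energy above the minimum at the reactant end of the path at B3LYP-D3(BJ)/def2-SVP in the gas phase that comes to 43.7 kcal/mol. Single-point energies on the same geometries give a barrier in electronic energy above the minimum at the reactant end of the path at ωB97M-V/def2-TZVP//B3LYP-D3(BJ)/def2-SVP in the gas phase that comes to 54.5 kcal/mol. The blind forecast of 32.0 kcal/mol for the barrier in electronic energy above the minimum at the reactant end of the path at B3LYP-D3(BJ)/def2-SVP in the gas phase came out 11.7 kcal/mol too low.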